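How high is the barrier of this step, when one saddle point can be quoted with so many different numbers?

Let us start from the drawing: `C[Si](C)(C)[C:8]1=[CH:9][C@H:6]([SiH3:3])[CH:7]=[CH:1]1>>C[Si](C)(C)[C:8]1=[CH:1][C@@H:7]([SiH3:3])[CH:6]=[CH:9]1`. The silyl group stands on C6, the saturated ring carbon, and C7 and C9 are its ring neighbours. The trimethylsilyl group stands on C8, which is joined to C9 and C1. In the product the silyl group stands on C7. As drawn, from left to right, this step is a [1,5]-sigmatropic shift of a silyl group around a cyclopentadiene ring. Si3-C7 forms and Si3-C6 breaks. C6-C9 and C1-C8 each rise to a double bond, while C7-C1 and C8-C9 each drop to a single bond.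

Before any calculation, the forecaster reasoned that a large, polarizable silicon would bridge two ring carbons comfortably in the transition state. It expected that bridging to keep the barrier low. The forecaster also reasoned that only the handedness at the saturated carbon differed between the two sides. It judged that the effect of the trimethylsilyl group would be identical on both sides and would cancel. The two sides should therefore lie level in energy.

Now we need a convention for the numbers: energies are given in electronic energy at ωB97M-V/def2-TZVP//B3LYP-D3(BJ)/def2-SVP in the gas phase, unless something else is named, and a barrier is counted from the reactant at its lowest located minimum. Beginning with the bare electronic energy, the calculation finds a barrier in electronic energy above the reactant at its lowest located minimum at ωB97M-V/def2-TZVP//B3LYP-D3(BJ)/def2-SVP in the gas phase that comes to 12.8 kcal/mol. The blind forecast of 14.0 kcal/mol for the barrier in electronic energy above the reactant at its lowest located minimum at ωB97M-V/def2-TZVP//B3LYP-D3(BJ)/def2-SVP in the gas phase was 1.2 kcal/mol too high, which counts as a hit.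

Let us take the other kinds of energy one at a time. Zero-point energy is the vibrational energy that a molecule keeps even in its lowest vibrational state. With that term included, the step shows a barrier in electronic energy with zero-point energy above the reactant at its lowest located minimum at ωB97M-V/def2-TZVP//B3LYP-D3(BJ)/def2-SVP in the gas phase that comes to 12.5 kcal/mol. Enthalpy brings a barrier in enthalpy above the reactant at its lowest located minimum at ωB97M-V/def2-TZVP//B3LYP-D3(BJ)/def2-SVP in the gas phase that comes to 12.1 kcal/mol. Free energy gives a barrier in free energy (harmonic, 1 atm) above the reactant at its lowest located minimum at ωB97M-V/def2-TZVP//B3LYP-D3(BJ)/def2-SVP in the gas phase that comes to 12.4 kcal/mol. The low-mode treatment gives a barrier in free energy (low modes after Grimme, 1 atm) above the reactant at its lowest located minimum at ωB97M-V/def2-TZVP//B3LYP-D3(BJ)/def2-SVP in the gas phase that comes to 12.7 kcal/mol.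

Next, keep the structures and change the method. With the saddle point and the minima on both sides kept as optimised at B3LYP-D3(BJ)/def2-SVP, the barrier in electronic energy above the reactant at its lowest located minimum in the gas phase comes to 14.2 kcal/mol at B3LYP-D3(BJ)/def2-SVP, 12.0 kcal/mol at M06-2X/6-31G(d), 11.6 kcal/mol at M06-2X/def2-TZVP, 11.7 kcal/mol at PBE0-D3(BJ)/def2-SVP and 12.8 kcal/mol at ωB97M-V/def2-TZVP. Take one of these methods on its own: set against B3LYP-D3(BJ)/def2-SVP, M06-2X/def2-TZVP//B3LYP-D3(BJ)/def2-SVP lowers the barrier, counted from the reactant at its lowest located minimum, by 2.6 kcal/mol, both in electronic energy in the gas phase.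

Continuum solvent comes last. Going from the gas phase to a conductor-like polarizable continuum model of toluene at B3LYP-D3(BJ)/def2-SVP, in electronic energy, moves the barrier, counted from the reactant at its lowest located minimum, by 0.1 kcal/mol, which counts as about the same. For the second solvent, going from the gas phase to a conductor-like polarizable continuum model of acetonitrile at B3LYP-D3(BJ)/def2-SVP, in electronic energy, moves the barrier, counted from the reactant at its lowest located minimum, by 0.3 kcal/mol, which counts as about the same.

That leaves where the step leads. The path closes with a reaction energy of 0.0 kcal/mol in electronic energy between the minima at the two ends of the path at ωB97M-V/def2-TZVP//B3LYP-D3(BJ)/def2-SVP in the gas phase. The blind forecast of 0.0 kcal/mol for the reaction energy in electronic energy between the separate, relaxed molecules of the two sides at ωB97M-V/def2-TZVP//B3LYP-D3(BJ)/def2-SVP in the gas phase was exactly right, which counts as a hit.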